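In `C[C:1](=[O:5])[C:2](C1CCCC1)=[C:10]=[O:8].C[C:7]#[CH:3]>>C[c:1]1[o:5][cH:3][c:7](C)[c:10](=[O:8])[c:2]1C1CCCC1`, the bonds to be made are O5-C3 and C10-C7, and none has to be broken outright. As drawn, from left to right, this step is a [4+2] cycloaddition of an alpha-oxoketene with an alkyne to a 4H-pyran-4-one. The ketene partner `C[C:1](=[O:5])[C:2](=[C:10]=[O:8])C1CCCC1` has C10 at its centre, with a double bond to O8 and another double bond to C2. Beyond C10, C2 bears two groups: a cyclopentyl ring and an acetyl group, whose carbonyl carbon C1 carries a methyl group and a double bond to O5. The four atoms O5, C1, C2 and C10 make up an unbroken chain, and its two ends, O5 and C10, are the atoms that take up new bonds. The alkyne `[CH:3]#[C:7]C` is propyne: C3 bears a hydrogen, C7 bears a methyl group, and a triple bond joins the two. The new bond O5-C3 ties the chain's oxygen end to the hydrogen-bearing alkyne carbon, and the new bond C10-C7 ties its carbon end to the methyl-bearing one. Along the chain, O5-C1 drops to a single bond, C1-C2 rises to a double bond, and C2-C10 drops to a single bond. In the alkyne part, C3-C7 drops to a double bond. As drawn, C10 keeps its double bond to O8. The product `C[c:1]1[o:5][cH:3][c:7](C)[c:10](=[O:8])[c:2]1C1CCCC1` holds a new six-membered ring with one ring oxygen. In it, O5 links C1 and C3; C1 bears the methyl group of the former acetyl group, C2 the cyclopentyl ring, C3 its hydrogen, C7 its methyl group, and C10 the carbonyl oxygen O8. On geometries from B3LYP-D3(BJ)/def2-SVP throughout: electronic energies in the gas phase, with barriers from the separated molecules. -6.3 kcal/mol: by so much this step's barrier moves from B3LYP/def2-SVP, 26.4 kcal/mol, to B3LYP-D3(BJ)/def2-SVP, 20.1 kcal/mol. The 127 steps of its class computed alike show -6.0 kcal/mol in the median for that change, eight of ten between -6.9 kcal/mol and -5.2 kcal/mol: this step lies inside that span. For a next step of this class computed alike: add the class's median to the barrier at B3LYP/def2-SVP and allow for 0.9 kcal/mol: in eight of ten or more of these steps the sum lay that near the barrier at B3LYP-D3(BJ)/def2-SVP. For this step too the sum came within the allowance: 20.4 kcal/mol, 0.3 kcal/mol from its barrier at B3LYP-D3(BJ)/def2-SVP; with nothing added the two barriers lie 6.3 kcal/mol apart; this step is itself among the 127 steps counted.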